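The groups on and next to the reacting atoms can be read directly off the structures: `CC(C)(C)[c:7]1[n:10][n:8][cH:9][n:3][n:1]1.C[C:6]#[CH:11]>>CC(C)(C)[C@:7]12[N:10]=[N:8][C@H:9]([N:3]=[N:1]1)[C:6](C)=[CH:11]2`. The step drawn here, read from left to right, is a Diels-Alder reaction of an azine with an alkyne.

Two molecules stand on the left. One is `CC(C)(C)[c:7]1[n:10][n:8][cH:9][n:3][n:1]1`, a six-membered ring of two carbons and four nitrogens, running C7, N10, N8, C9, N3, N1 and back to C7. A tert-butyl group sits on C7, and a hydrogen sits on C9. The other molecule, `[CH:11]#[C:6]C`, is propyne, with a triple bond between C6 and C11; C6 carries a methyl group and C11 a hydrogen. One molecule stands on the right, `C[C:6]1=[CH:11][C@:7]2(C(C)(C)C)[N:1]=[N:3][C@H:9]1[N:8]=[N:10]2`, a bicyclic compound with C7 and C9 as its bridgeheads. Three bridges of two atoms each link these bridgeheads: N10 and N8, N1 and N3, C11 and C6.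

Two bonds form. C7-C11 joins the ring carbon with the tert-butyl group to the alkyne carbon with the hydrogen, and C9-C6 joins the ring carbon with the hydrogen to the alkyne carbon with the methyl group. No pair of atoms bonded on the left is parted on the right. The ring bonds C7-N1, C7-N10, N3-C9 and N8-C9 each drop to a single bond. N1-N3 and N10-N8 each rise to a double bond. C11-C6 drops to a double bond.

Both reaction energies are taken between the separate, relaxed molecules of the two sides, the reactant side's energy being taken off the product side's; energies, geometries and harmonic frequencies alike come from B3LYP-D3(BJ)/def2-SVP, gas phase; throughout this class two molecules become one; for the free energies every species is an ideal gas at 1 atm and 298.15 K; the entropy term is minus the temperature times the change of entropy, product side less reactant side, a plus sign for entropy lost. A correction of +16.7 kcal/mol leads from this step's reaction energy of -39.8 kcal/mol in electronic energy to -23.1 kcal/mol in free energy. The entropy term, taken alone, is +14.6 kcal/mol: joining two molecules into one turns translation and rotation into vibration; the remaining +2.1 kcal/mol of the correction comes from zero-point energy and thermal enthalpy. Taking every class together, over 30,148 computed steps in which two molecules become one, none larger than 28 non-hydrogen atoms, the correction has a median of +18.1 kcal/mol, and four in five lie between +16.0 kcal/mol and +19.8 kcal/mol; without a class to go by, the rule by the count of molecules gives the estimate: the electronic reaction energy plus 18.1 kcal/mol, with a margin of 2.1 kcal/mol. The margin is too narrow for some kinds of joining, though, whose correction is only about 15 kcal/mol. Among 182 counted steps of this class the median correction is +17.7 kcal/mol; +15.7 kcal/mol to +19.3 kcal/mol holds four in five; this step lies inside that range. The class's own rule puts the reaction energy in free energy of a further step of the class at its electronic reaction energy plus 17.7 kcal/mol, margin 2.0 kcal/mol (that range's widest reach from the median: at least four in five of the counted corrections are inside that margin); the two margins come from how far the corrections scatter; the error of the level itself is in neither. On this step, by the count of molecules alone, -39.8 kcal/mol plus 18.1 kcal/mol gives -21.7 kcal/mol, which lies 1.4 kcal/mol from the computed -23.1 kcal/mol: inside the count's margin of 2.1 kcal/mol. Worked with the class's median, -39.8 kcal/mol plus 17.7 kcal/mol comes to -22.1 kcal/mol, which lies 1.0 kcal/mol from the computed -23.1 kcal/mol, inside the class's margin of 2.0 kcal/mol; the nearer estimate is the class's.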